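`C[N:5]([C:1](c1ccccc1Cl)=[O:6])[SiH:7](C)C>>C/[N:5]=[C:1](\c1ccccc1Cl)[O:6][SiH:7](C)C`

`C[N:5]([CH:1]=[O:6])[SiH:7](C)C>>C/[N:5]=[CH:1]/[O:6][SiH:7](C)C`

Read from left to right, both reactions drawn here are of one class: each is a 1,3-shift of a silyl group from nitrogen to oxygen.

In both reactions the reacting atoms are the same: N5 carries a methyl group, C1 and Si7; C1 is doubly bonded to O6; and Si7 carries two methyl groups and a hydrogen atom. Each reactant is therefore a tertiary amide with a dimethylsilyl group on its nitrogen. The new bond Si7-O6 forms and Si7-N5 breaks, which places the silyl group on the carbonyl oxygen. In the same step, N5-C1 rises to a double bond and C1-O6 drops to a single bond. The one group that is changed sits on C1, the atom bonded to both N5 and O6. C1 itself forms and breaks no bond. In the 2-chlorophenyl member, C1 bears a benzene ring with a chlorine atom on the ring carbon next to the one attached to C1. In the hydrogen member, C1 bears a hydrogen atom, and the reactant is a formamide. Each product is a silyl imidate: N5 keeps its methyl group and is doubly bonded to C1, which bears the member's group and the silylated O6.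

No lower barrier is named where the two lie within 1.0 kcal/mol; the level and the medium stay the same throughout: B3LYP-D3(BJ)/def2-SVP, in the gas phase; the two barriers have the same kind of zero: the reactant at its lowest located minimum; no structure is optimised anew for the other kind of energy: geometries and harmonic frequencies are those of B3LYP-D3(BJ)/def2-SVP; a zero-point-corrected energy holds the electronic energy and the zero-point energy of the harmonic vibrations.

The 2-chlorophenyl member comes to a barrier of 16.0 kcal/mol in electronic energy, the hydrogen member to one of 20.0 kcal/mol: the two lie 4.0 kcal/mol apart, and the 2-chlorophenyl member has the lower barrier.

The 2-chlorophenyl member's barrier stands at 15.5 kcal/mol and the hydrogen member's at 19.6 kcal/mol in the zero-point-corrected energy; the 2-chlorophenyl member's is the lower by 4.1 kcal/mol.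

The 2-chlorophenyl member's barrier moves by -0.5 kcal/mol from electronic energy to the zero-point-corrected energy, the hydrogen member's by -0.4 kcal/mol; the gap between the two, counted as the hydrogen member's barrier less the 2-chlorophenyl member's, changes from +4.0 kcal/mol to +4.1 kcal/mol, by 0.1 kcal/mol.

Taking the counted pairs of the class together, 244 pairs of 171 reactions, by size, the median move is 0.5 kcal/mol for a barrier and 0.2 kcal/mol for a gap, and eight gaps of ten move by 0.3 kcal/mol or less; counted over the 162 pairs whose gap is called in electronic energy: the same order in the zero-point-corrected energy in 151, the other order in none, too close to call in 11; this pair is among those counted.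

Turning to a further pair of the class, take the gap in electronic energy as the estimate of the gap in the zero-point-corrected energy, usually to within 0.3 kcal/mol; a single barrier is another matter: its median move, 0.5 kcal/mol, is at least twice the gap's, 0.2 kcal/mol; none of these numbers says how accurate the harmonic treatment is.

Here the gap moves by 0.1 kcal/mol, which is within the allowance of 0.3 kcal/mol; and the order stands: the lower barrier is the 2-chlorophenyl member's in electronic energy and in the zero-point-corrected energy.

How often such an estimate holds was counted on some computed cases of the class; for further cases it may hold less often.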